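Which bonds change, and between which named atoms, in the step `c1coc(C/[C:9](=[O+:4]/[O-:7])[CH2:2]c2ccco2)c1>>c1coc(C/[C:9]([O:4][OH:7])=[CH:2]/c2ccco2)c1`? The bond to be made is H2-O7, and the bond to be broken is H2-C2. The step drawn here, read from left to right, is a 1,4-shift of a hydrogen from the syn alkyl group of a carbonyl oxide to its end oxygen. The reactant `[O-:7][O+:4]=[C:9](Cc1ccco1)[CH2:2]c1ccco1` is that carbonyl oxide, with C9 as its carbonyl carbon, joined by a double bond to O4. O4 carries the formal positive charge and is bonded in turn to O7, the end oxygen, which carries the formal negative charge. C9 bears two alkyl groups, and as drawn they are the same group: a methylene carbon with a furan ring on it, the ring having five atoms, one of them oxygen, and being attached through the carbon next to that oxygen. C2 is the methylene carbon of the syn group; it holds H2, a second hydrogen and its furan ring. H2 passes from C2 to O7, and the atoms between these two are C9 and O4. C2-C9 rises to a double bond and C9-O4 drops to a single bond. In the product `[OH:7][O:4]/[C:9](=[CH:2]\c1ccco1)Cc1ccco1`, O4 and O7 are neutral as drawn, and O7 holds the former H2 at the end of a hydroperoxy group on C9. C2 is an alkene carbon there, with one hydrogen and its furan ring beside the double bond to C9. Every barrier here is an electronic energy at B3LYP-D3(BJ)/def2-SVP; nothing was optimised in a solvent model: the gas-phase geometries are kept, and the energy in such a model is computed on them as they are; a barrier is counted from the reactant at its lowest located minimum. For this step a barrier of 20.0 kcal/mol in the gas phase stands beside one of 21.0 kcal/mol in a conductor-like polarizable continuum model of toluene: the change of medium shifts the barrier by +1.0 kcal/mol. Looking at all 62 counted steps of this class, the shift of the barrier has +1.0 kcal/mol as its median and +0.5 kcal/mol to +1.6 kcal/mol as the span of eight in ten; this step is one of the counted; it lies within that span. Where a further step of this class comes in, the class's rule gives that step's barrier in the conductor-like model of toluene as the one in the gas phase plus 1.0 kcal/mol; the margin that goes with the estimate is 0.6 kcal/mol, the farthest that the span runs from its median; that margin is on the change of medium alone; with 0.6 kcal/mol of margin on 1.0 kcal/mol, eight cases of ten share the sign of the shift, while its size runs from +0.5 kcal/mol to +1.6 kcal/mol. Put to this step, the rule gives 20.0 kcal/mol plus 1.0 kcal/mol, or 21.0 kcal/mol: to the tenth the barrier computed in the conductor-like model of toluene; without the 1.0 kcal/mol of the rule the gap is 1.0 kcal/mol.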